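The bonds to be made and broken in `C[CH:8]=[C:2]=O.COC(=O)OC[CH:3]=[O:5]>>COC(=O)OC[C@@H:3]1[C@H:8](C)[C:2](=O)[O:5]1` can be read straight off the drawing. Two bonds form: C8-C3 and C2-O5. No bond breaks outright. C8-C2 drops to a single bond, and C3-O5 drops to a single bond.

Take the partners one at a time. One is methylketene, `C[CH:8]=[C:2]=O`. Its C8 carries a methyl group and one hydrogen, and C2 stands between C8 and the ketene oxygen, with a double bond on each side. The other is an aldehyde, `COC(=O)OC[CH:3]=[O:5]`. Its C3 carries one hydrogen and a methylene arm and has a double bond to O5. That arm leads through an oxygen to a methyl carbonate group.

Each partner brings two atoms to the new skeleton: C8 and C2 from the ketene, C3 and O5 from the aldehyde. The carbon C8 pairs with the carbon C3, and C2 pairs with the oxygen O5.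

The product is `COC(=O)OC[C@H:3]1[O:5][C:2](=O)[C@H:8]1C`, a beta-lactone with a four-membered ring of three carbons and one oxygen. Going round it, C3 is bonded to C8, C8 to C2, C2 to O5, and O5 back to C3. The old ketene oxygen stays on C2 as the carbonyl oxygen of the lactone, and O5 is now the ring oxygen. The methyl group stays on C8 and the arm stays on C3, so these two groups end up on neighbouring ring carbons. C3 and C8 each carry four different groups in the product, and the drawing fixes the configuration at both. No hydrogen changes its place, and the carbonate group is the same on both sides of the arrow.

The calculation treats both new bonds in one step, with one saddle point between the complex of the two partners and the lactone. What it costs to reach that saddle point is the question a chemist asks next.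

Each number in a solvent rests on single points at the gas-phase geometries, in electronic energy at B3LYP-D3(BJ)/def2-SVP, and is set against the gas phase; the barrier is counted from the complex of the two partners; up to 0.5 kcal/mol counts as about the same. For this step the calculation finds a barrier of 24.5 kcal/mol in the gas phase. C2 is the carbon that ends up bonded to both oxygens. With the conductor-like model, acetonitrile lowers the barrier by 0.9 kcal/mol; toluene lowers it by 0.4 kcal/mol: the second counts as about the same as in the gas phase. With SMD, acetonitrile lowers the barrier by 1.2 kcal/mol; toluene lowers it by 0.6 kcal/mol. C8 is the carbon that keeps the methyl group. Which of the two continuum models is used, the conductor-like one or SMD, moves the barrier by no more than 0.5 kcal/mol for either solvent. The charges are IAO charges. The labelled atoms are, as drawn, C8 and C2 of the ketene and C3 and O5 of the aldehyde: C8-C3 and C2-O5 form, while C8-C2 and C3-O5 drop to single bonds. The labelled atoms bear about as much charge, whatever its sign, at the transition state as at the reactant end of the path. Of every 100 steps computed alike whose labelled atoms bear about as much charge, signs aside, at the transition state, acetonitrile in the conductor-like model lowers the barrier in 51, leaves it about the same in 33 and raises it in 16: this step is one of the 51 with the lower barrier; in SMD acetonitrile lowers this step's barrier.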